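Let us begin with what is drawn on the board: `C1CC(c2cc(NS(c3c([c:2]cc(Br)c3)OC[CH:6]=[CH2:4])(=O)=O)c(c(C(O)=O)c2)O)(CCC1)C#N>>c1(C2(CCCCC2)C#N)cc(c(O)c(C(=O)O)c1)NS(=O)(=O)c1c2OC[C@@H:6]([c:2]2cc(Br)c1)[CH2:4]`. C2 is a ring carbon that carries neither hydrogen nor substituent. One neighbour of C2 bears the ether oxygen of the allyl group. That oxygen reaches through a methylene to C6, the internal alkene carbon, and C4 is the terminal methylene. The sulfonamide stands on the next ring carbon beyond the oxygen-bearing one. One bond forms, C6-C2, and C4-C6 turns into a single bond.

What happens here is an attack of an aryl radical on an allyl group that makes a five-membered ring.

Now we ask what the structures alone suggest. The forecaster reasoned that an in-plane radical orbital of high s character makes the aryl radical very reactive. It expected a strongly exothermic closure and therefore an early transition state. The forecaster judged that the main cost would be twisting the allyl group until the alkene lies over that orbital. The forecaster argued that freezing rotation about the two tether bonds should add a penalty in free energy. The forecaster expected a long forming bond at an early transition state, and it reasoned that the short tether should hold C2 and C6 closer than in an intermolecular addition.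

How long are the two bonds at the saddle point? The computed structure shows C6-C2 at 2.33 Å at the transition state and C4-C6 at 1.34 Å at the transition state. The guess of 2.30 Å for C6-C2 lay 0.03 Å too short. Setting the pictures side by side, we also write down C4-C6 at 1.32 Å at the reactant end, and then C6-C2 at 1.51 Å at the product end of the path with C4-C6 measuring 1.48 Å at the path's product end.

How high is the barrier? The scale is gas-phase free energy (low modes treated after Grimme, 1 atm and 298 K), from the path's first minimum. OrbMol v2 (a neural network potential) supplied energies and structures. The calculation puts the step at a 2.5 kcal/mol barrier. The blind forecast of 7.0 kcal/mol for the barrier lay 4.5 kcal/mol too high. For the step as a whole, we write down a reaction energy that comes to -34.2 kcal/mol between the path's two minima. The barrier rests on one starting conformer. The potential approximates ωB97M-V/def2-TZVPD.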